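Question: how does the five-membered ring of `C[C:8]1=[C:5](O)[NH:4][CH2:3][CH2:2]1` open to `C=C(C)/C(O)=[NH+]\[CH2-]`, where on the path does the transition state lie, and how high is the barrier?

Start with what the drawn structures show. The reactant is a ring of five atoms: C8, C5, N4, C3 and C2. C8 carries a methyl group and is joined to C5 by the ring double bond. C5 carries a hydroxyl group and is bonded to N4, which bears one hydrogen. C3 and C2 are the two saturated methylene carbons of the ring, C3 next to nitrogen and C2 next to C8. In the product the chain is open. C3-C2 breaks, and this is the only bond that disappears from the drawing. C2 ends as a terminal methylene carbon in a double bond to C8, C5-C8 drops to a single bond, C5 is drawn with a double bond to a positively charged N4, and C3 is left as a negatively charged methylene carbon on that nitrogen. The labelled reaction is `C[C:8]1=[C:5](O)[NH:4][CH2:3][CH2:2]1>>C[C:8](/[C:5](O)=[NH+:4]\[CH2-:3])=[CH2:2]`.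

What would one expect from these structures alone? The forecaster reasoned that a neutral ring with all its bonds intact has to give up a carbon-carbon single bond and build separated charges. It reasoned that the hydroxyl and methyl groups could repay only a small part of that cost, so the step should run strongly uphill. From this the forecaster inferred that the transition state should look like the open product, and it thought of it as late. The forecaster pictured the bond breaking and the shift of the electrons as one motion over one saddle, so the path should show one stage. The forecaster concluded that the barrier should be very high.

Now follow the path from the ring toward the open chain, watching the distance between the two methylene carbons. Two conventions come in here: energies are given in electronic energy at B3LYP-D3(BJ)/def2-SVP in the gas phase, unless something else is named, and a barrier is counted from the minimum at the reactant end of the path, and bond orders are Wiberg bond orders in the IAO basis. On the way up, the calculation gives this much stretching of the ring bond: at 25% of the stretch of the path in which the bonds change the electronic energy at B3LYP-D3(BJ)/def2-SVP in the gas phase is 35.6 kcal/mol above the minimum at the reactant end of the path, with C3-C2 at 2.05 Å (bond order 0.82). The next thing to look for is the top of the path. The calculation gives a barrier of 51.2 kcal/mol in electronic energy above the minimum at the reactant end of the path at B3LYP-D3(BJ)/def2-SVP in the gas phase. On the same geometries it gives a barrier of 58.2 kcal/mol in electronic energy above the minimum at the reactant end of the path at ωB97M-V/def2-TZVP//B3LYP-D3(BJ)/def2-SVP in the gas phase. On the height: the blind forecast of 56.0 kcal/mol for the barrier in electronic energy above the minimum at the reactant end of the path at B3LYP-D3(BJ)/def2-SVP in the gas phase came out 4.8 kcal/mol too high.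

Where does that top lie among the bond changes? According to the calculation, the transition state comes at 61% of the stretch of the path in which the bonds change. On the position: the blind forecast that the transition state would be late holds: judged by how far the bond changes have come, the transition state is late.

Beyond the saddle the thing to check is how much of the bond between the methylene carbons remains, and where the energy stands. The calculation shows that at 76% of the stretch of the path in which the bonds change the electronic energy at B3LYP-D3(BJ)/def2-SVP in the gas phase is 49.9 kcal/mol above the minimum at the reactant end of the path, with C3-C2 at 2.73 Å (bond order 0.30). The remaining question is how the bond changes are spread along the path. On the course of the path: the blind forecast that the path would run in one stage holds: along the path the bonds change in one stage.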